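How much does the barrier of this step differ from one level of theory to the next?

Good question, and we start from the drawing, `C[C:3](=[CH2:6])[N-:8][N+:4]#[C:1]C1OCCO1>>C[C:3]1=[N:8][N:4]=[C:1](C2OCCO2)[CH2:6]1`, before any energy. On the left, C3 carries a methyl group and a methylene end, C6, and C3 is joined to N8, which bears a formal negative charge. N8 is bonded to N4, which bears a formal positive charge, and N4 is triply bonded to C1. C1 carries a five-membered ring with two oxygens in it, and that ring is drawn unchanged on both sides of the arrow.

So the open chain runs C6, C3, N8, N4, C1, and its two ends are the methylene carbon and the carbon bearing the ring. C1-C6 forms and closes a new five-membered ring. C3-C6 drops to a single bond, N8-C3 rises to a double bond, and C1-N4 is drawn triple on the left and double on the right.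

The step drawn here, read from left to right, is a 1,5-electrocyclisation of an N-vinyl nitrile imine.

The saddle point of this step and the minima on both sides were optimised at B3LYP-D3(BJ)/def2-SVP, and every other level here is a single point on those geometries. Two questions stay open. What does the dispersion term do to the barrier? And what does going to M06-2X/6-311+G(d,p) do to it?

The setting, unless another is named: electronic energy, B3LYP-D3(BJ)/def2-SVP, the gas phase; a barrier is measured from the reactant at its lowest located minimum. Take the shifts before the barriers themselves. At B3LYP-D3(BJ)/def2-SVP, in electronic energy, the D3(BJ) dispersion term lowers the barrier, counted from the reactant at its lowest located minimum, by 2.1 kcal/mol. On the second question, with B3LYP-D3(BJ)/def2-SVP as the reference, M06-2X/6-311+G(d,p)//B3LYP-D3(BJ)/def2-SVP gives a barrier, counted from the reactant at its lowest located minimum, that is 1.3 kcal/mol lower, in electronic energy in the gas phase.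

With the shifts in hand, we can set down the barriers. Keeping the structures of the saddle point and of the minima on both sides as B3LYP-D3(BJ)/def2-SVP gave them, the barrier in electronic energy above the reactant at its lowest located minimum in the gas phase is 17.2 kcal/mol at B3LYP-D3(BJ)/def2-SVP, 19.3 kcal/mol at B3LYP/def2-SVP and 15.9 kcal/mol at M06-2X/6-311+G(d,p).

Now the whole step, from one end to the other. The drawn reaction has a reaction energy between the reactant and the product, each at its lowest located minimum, in electronic energy at B3LYP-D3(BJ)/def2-SVP in the gas phase that comes to -39.9 kcal/mol. Next comes a reaction energy between the reactant and the product, each at its lowest located minimum, in electronic energy at B3LYP/def2-SVP//B3LYP-D3(BJ)/def2-SVP in the gas phase that comes to -38.4 kcal/mol. The third of these is a reaction energy between the reactant and the product, each at its lowest located minimum, in electronic energy at M06-2X/6-311+G(d,p)//B3LYP-D3(BJ)/def2-SVP in the gas phase that comes to -48.8 kcal/mol.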